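`N[C:2](N)=[NH:3].N[NH:7][NH2:6]`

Six atoms make up the ring in which the bonds change: C2 and N3 of the first molecule, N6 and N7 of the second, and the two hydrogen atoms H7 and H6 that bridge them. The first molecule is `N[C:2](N)=[NH:3]`, in which C2 carries two amino groups and a double bond to N3. The second is `N[NH:7][NH2:6]`, a chain of three nitrogen atoms in which the middle atom N7 bears H7 and the neighbouring end atom N6 bears H6. The products are `N[CH:2](N)[NH2:3]` and `[H]/[N:6]=[N:7]/N`, so two hydrogen atoms pass from one molecule to the other. H7-C2 forms and H6-N3 forms, while N7-H7 breaks and N6-H6 breaks. C2-N3 drops to a single bond, and N7-N6 rises to a double bond.

The drawn structures leave three things open. Do the two hydrogen atoms cross in one movement or one after the other? Where on the path does the transition state lie? How high is the barrier?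

Two conventions are needed for the walk along the path. On the energies, unless something else is named, an energy here is an electronic energy at B3LYP-D3(BJ)/def2-SVP in the gas phase, and a barrier is counted from the complex of the two partners. On the bonds, the bond orders are of Wiberg's kind, in the IAO basis and the charges are IAO charges.

The place to begin is the reactant end, where each hydrogen atom can be judged by its distance to the nitrogen atom that holds it and to the atom that will receive it. According to the calculation, at 2% of the stretch of the path in which the bonds change the electronic energy at B3LYP-D3(BJ)/def2-SVP in the gas phase is 9.4 kcal/mol above the complex of the two partners, with H7-C2 at 2.01 Å (bond order 0.03), H6-N3 at 1.78 Å (0.10), N7-H7 at 1.02 Å (0.89), N6-H6 at 1.04 Å (0.82).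

The next thing to look at is the top of the profile, with the same four contacts, taken pair by pair: H6 between N6 and N3, then H7 between N7 and C2. According to the calculation, at 55% of that stretch the energy is 42.9 kcal/mol, with H7-C2 at 1.47 Å (bond order 0.31), H6-N3 at 1.10 Å (0.71), N7-H7 at 1.19 Å (0.60), N6-H6 at 1.63 Å (0.22). Where does the saddle point stand? The calculation finds that the transition state lies at 55% of the stretch of the path in which the bonds change.

The two hydrogen atoms can now be taken in turn. Which of them has gone further across at the saddle point? The calculation finds that H6-N3 is further along than H7-C2 at the transition state. Does that ranking extend over the whole path? For the hydrogen atom that goes to nitrogen, along the path H6-N3 and N6-H6 change together. For the two bonds that form, along the path H7-C2 lags behind H6-N3. Whether this sequence creates a resting place on the way is a separate question, and here the path runs in one stage.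

The height of the climb remains. The calculation gives a 42.9 kcal/mol barrier in electronic energy above the complex of the two partners at B3LYP-D3(BJ)/def2-SVP in the gas phase. On the same geometries the second method gives a 53.7 kcal/mol barrier in electronic energy above the complex of the two partners at ωB97M-V/def2-TZVP//B3LYP-D3(BJ)/def2-SVP in the gas phase.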